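`CC(=O)/[CH:6]=[N+:2](/C)[O-:1].NC(=O)[CH:9]=[CH2:8]`

C6-C8 and O1-C9 are the two bonds to be made in `CC(=O)/[CH:6]=[N+:2](/C)[O-:1].NC(=O)[CH:9]=[CH2:8]>>CC(=O)[C@H:6]1[N:2](C)[O:1][C@H:9](C(N)=O)[CH2:8]1`. As drawn, from left to right, this step is a 1,3-dipolar cycloaddition of a nitrone to an alkene.

On the left stands the nitrone `CC(=O)/[CH:6]=[N+:2](/C)[O-:1]`. Its C6 carries an acetyl group and one hydrogen and is doubly bonded to N2, which bears a methyl group and the formal positive charge; O1, singly bonded to N2, bears the formal negative charge. The second molecule is acrylamide, `NC(=O)[CH:9]=[CH2:8]`, a terminal alkene: C8 is the methylene end, and C9 carries one hydrogen and the carbamoyl group. The new bond C6-C8 joins the acetyl-bearing carbon of the nitrone to the methylene end of the alkene. The new bond O1-C9 joins the nitrone oxygen to the carbon that bears the carbamoyl group. Of the bonds drawn on the left, C6-N2 drops to a single bond. C8-C9 drops to a single bond too. The right side holds one molecule, `CC(=O)[C@H:6]1[N:2](C)[O:1][C@H:9](C(N)=O)[CH2:8]1`, an isoxazolidine: a saturated ring of five atoms running O1, N2, C6, C8, C9 and back to O1. Its nitrogen and oxygen carry no formal charge, and C6 and C9 are drawn as stereocentres, each with a defined configuration.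

Electronic energies in the gas phase are used throughout; the geometries come from B3LYP-D3(BJ)/def2-SVP and stay the same at both levels; each reaction energy is taken between the separate, relaxed molecules of the two sides. From B3LYP-D3(BJ)/def2-SVP to ωB97M-V/def2-TZVP this step's reaction energy goes from -30.4 kcal/mol to -35.7 kcal/mol, a shift of -5.3 kcal/mol. Over 482 counted steps of this class, the median shift is -3.8 kcal/mol and eight of ten fall between -6.0 kcal/mol and -2.4 kcal/mol; among those counted, this step lies inside that span. For a further step of this class, the estimate of the reaction energy at ωB97M-V/def2-TZVP is the value at B3LYP-D3(BJ)/def2-SVP less 3.8 kcal/mol, allowing 2.2 kcal/mol, that span's farthest reach from its median; the margin tells how well the one level can stand in for the other in this class, not how accurate either is. Applied to this step, the rule turns -30.4 kcal/mol into -34.2 kcal/mol (less 3.8 kcal/mol); the value computed at ωB97M-V/def2-TZVP is -35.7 kcal/mol, a gap of 1.5 kcal/mol, inside the margin.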